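Right, take the reaction as drawn: `F/[CH:8]=[CH:7]/[CH:1]=[CH2:6].N#Cc1cccc([CH:3]=[O:9])c1>>N#Cc1cccc([C@@H:3]2[C@H:8](F)[CH:7]=[CH:1][CH2:6][O:9]2)c1`. On the diene `[CH2:6]=[CH:1]/[CH:7]=[CH:8]/F`, the end carbon C8 bears a fluorine and the other end, C6, is a bare methylene end. In the aldehyde `N#Cc1cccc([CH:3]=[O:9])c1`, C3 is the carbonyl carbon and O9 its oxygen. Two bonds form, C8-C3 and C6-O9, and a ring of six atoms closes.

What is changed? Only the group on C3. In the 3-cyanophenyl member, that carbon holds a benzene ring with a cyano group in the meta position. In the cyclobutyl member, the aldehyde is `[O:9]=[CH:3]C1CCC1`, and C3 holds a saturated four-membered ring. Where does the change sit, relative to the reacting atoms? Directly on C3, an atom that gains a bond.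

What would you expect from the structures alone? The forecaster reasoned that the aldehyde would play the electron-poor partner. Pulling electron density from C3 should make it a better acceptor for the diene end and should lower the barrier. The cyclobutyl group was thought to be mildly donating. The cyano group should make C3 more electrophilic. The forecaster judged that this pull would outweigh the conjugation lost at C3. The forecaster concluded that the 3-cyanophenyl member would have the lower barrier, and it guessed a size for the gap as well.

The setting, unless another is named: electronic energy, ωB97M-V/def2-TZVP//B3LYP-D3(BJ)/def2-SVP, the gas phase, with a barrier measured from the separated molecules. The blind forecast that the 3-cyanophenyl member would have the lower barrier holds: the barrier in electronic energy above the separated molecules at ωB97M-V/def2-TZVP//B3LYP-D3(BJ)/def2-SVP in the gas phase for the cyclobutyl member, 26.1 kcal/mol, is higher than that for the 3-cyanophenyl member, 24.3 kcal/mol. In the calculation, the barrier in electronic energy above the separated molecules at ωB97M-V/def2-TZVP//B3LYP-D3(BJ)/def2-SVP in the gas phase of the cyclobutyl member lies 1.8 kcal/mol above that of the 3-cyanophenyl member. The blind forecast of 2.0 kcal/mol for the gap by which the 3-cyanophenyl member would lie below the other, both barriers taken in electronic energy above the separated molecules at ωB97M-V/def2-TZVP//B3LYP-D3(BJ)/def2-SVP in the gas phase, came out 0.2 kcal/mol too large, which counts as a hit.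

Now look inside the transition states, which here are endo, with the reacting atoms in a ring of six. By bond order is meant the Wiberg bond order in the IAO basis, by charge the IAO charge, at B3LYP-D3(BJ)/def2-SVP. Which bond do you ask about at the outset? The one on the atom that carries the varied group: C8-C3 at the transition state of the 3-cyanophenyl member, 2.09 Å, is longer than that bond at the transition state of the cyclobutyl member, 2.05 Å. Then comes the bond between the aldehyde oxygen and the methylene end of the diene: C6-O9 at the transition state of the 3-cyanophenyl member, 1.95 Å, is shorter than that bond at the transition state of the cyclobutyl member, 2.01 Å. How evenly do the two bonds change in the 3-cyanophenyl member? C6-O9 and C8-C3 are about equally far along at the transition state of the 3-cyanophenyl member. And where on the path do these saddle points stand? The transition state is central in both members.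

What about the charges on the reacting atoms? The two members are about the same in the charge on C8, the charge on C6, the charge on C3 and the charge on O9, all at the transition state.

Where does the step end? The reaction energy in electronic energy between the separate, relaxed molecules of the two sides at ωB97M-V/def2-TZVP//B3LYP-D3(BJ)/def2-SVP in the gas phase for the cyclobutyl member, -27.8 kcal/mol, is lower than that for the 3-cyanophenyl member, -25.2 kcal/mol.

You can also read the barriers at the level of the geometries: the barrier in electronic energy above the separated molecules at B3LYP-D3(BJ)/def2-SVP in the gas phase for the cyclobutyl member, 20.2 kcal/mol, is higher than that for the 3-cyanophenyl member, 18.4 kcal/mol.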